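`Fc1c(F)c(F)c([C:2]#[N+:8][CH2-:6])c(F)c1F.CCN(C)[C:1]#[N:9]`

What changes in this ring closure if I put a cyclopropyl group on C2 in place of the pentafluorophenyl group?

Let me begin with one pointed question of my own: does that swap on C2 move the barrier, and does it alter the way the two new bonds form? Look at the pentafluorophenyl member as drawn: `Fc1c(F)c(F)c([C:2]#[N+:8][CH2-:6])c(F)c1F.CCN(C)[C:1]#[N:9]>>CCN(C)[C:1]1=[N:9][CH2:6][N:8]=[C:2]1c1c(F)c(F)c(F)c(F)c1F`. The cyclopropyl member is drawn the same way, with the other group on C2: `C1CC1[C:2]#[N+:8][CH2-:6].CCN(C)[C:1]#[N:9]>>CCN(C)[C:1]1=[N:9][CH2:6][N:8]=[C:2]1C1CC1`. Both members share the partner `CCN(C)[C:1]#[N:9]`, which brings its cyano group, C1 and N9. The other molecule supplies the chain C2, N8, C6.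

Now read the drawing. Two bonds form, C2-C1 and C6-N9, so a five-membered ring closes through C1, N9, C6, N8 and C2. The varied group stands directly on C2, and C2 is an atom that gains a bond in this step. C6 and N9 lie at the other side of the ring, and the group is attached to neither of them.

That leaves several open questions. How high is the barrier in each member? How far has each new bond come at the transition state? Where does each reaction end?

Energies come next, and unless something else is named, an energy here is an electronic energy at ωB97M-V/def2-TZVP on geometries from B3LYP-D3(BJ)/def2-SVP in the gas phase and a barrier is counted from the separated molecules. For the swap you asked about, going from the pentafluorophenyl member to the cyclopropyl member raises the barrier in electronic energy above the separated molecules at ωB97M-V/def2-TZVP//B3LYP-D3(BJ)/def2-SVP in the gas phase by 1.1 kcal/mol, from 7.1 kcal/mol to 8.2 kcal/mol.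

Now to the transition states, one member at a time. Here, by bond order is meant the Wiberg bond order in the IAO basis, at B3LYP-D3(BJ)/def2-SVP. The atom carrying the group belongs to C2-C1, and the natural thing to ask is how that bond stands beside C6-N9. At the transition state of the pentafluorophenyl member, C6-N9 and C2-C1 are about equally far along. Putting the same question to the other member, the calculation finds that C2-C1 and C6-N9 are about equally far along at the transition state of the cyclopropyl member. Setting the two side by side, the two members are about the same in the mean share of their change in bond order that the two forming bonds have made, the share of its change in bond order that C2-C1 has made, the share of its change in bond order that C6-N9 has made and the synchronicity, all at the transition state.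

And where on the path do these saddle points sit? The transition state is early in both members.

Once the ring has closed, what does each reaction come to? The reaction energy in electronic energy between the separate, relaxed molecules of the two sides at ωB97M-V/def2-TZVP//B3LYP-D3(BJ)/def2-SVP in the gas phase for the pentafluorophenyl member, -71.4 kcal/mol, and that for the cyclopropyl member, -70.9 kcal/mol, are about the same.

Finally, return to the barriers, now at the level used for the geometries: the barrier in electronic energy above the separated molecules at B3LYP-D3(BJ)/def2-SVP in the gas phase for the cyclopropyl member, 6.3 kcal/mol, is higher than that for the pentafluorophenyl member, 5.1 kcal/mol.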